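How high is the barrier in `C[C:8](=[CH2:2])[CH2:1][S@@:7](C)=[N:9]C(=O)c1ccccc1>>C[C:8]([CH2:2][N:9](C(=O)c1ccccc1)[S:7]C)=[CH2:1]`, and what does the transition state look like?

On seeing these structures, the forecaster thought of one cyclic event with no intermediate in it. The step drawn here, read from left to right, is a [2,3] rearrangement of an allyl sulfilimine to an N-allyl sulfenamide.

Let us read the drawing slowly, atom by atom. On the left, S7 carries three things: a methyl group, the nitrogen N9 and the allylic carbon C1. N9 bears the benzoyl group, joined through its carbonyl carbon. C1 is bonded to C8, C8 bears a second methyl group, and C8 is double bonded to the terminal methylene carbon C2. On the right, N9 is bonded to C2 and still holds both S7 and the benzoyl group, and S7 keeps its methyl group. C2-N9 forms and C1-S7 breaks. In the drawing, C2-C8 and S7-N9 drop to single bonds and C8-C1 rises to a double bond.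

Let us follow the forecaster's reasoning before any number enters. It reasoned that the polarized sulfur-nitrogen bond would put considerable negative character on N9. The forecaster expected the benzoyl group to delocalize part of that charge, and it expected N9 to remain a good nucleophile toward C2. The forecaster judged the reactant to be already activated by this polarization. The forecaster reasoned that favorable orbital overlap in a small ring and this activation would keep the barrier from being high. Next the forecaster pictured the transition state. C1-S7 should be stretched beyond a normal carbon-sulfur single bond, and C2-N9 should still be long. The forecaster judged that the partial loss of the old bond and the partial making of the new one would balance, and it concluded that the transition state would be central.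

Now to the calculation, taking the same questions in the same sequence. The setting, unless another is named: free energy (harmonic, 1 M), ωB97M-V/def2-TZVP//B3LYP-D3(BJ)/def2-SVP, the gas phase, with a barrier measured from the reactant at its lowest located minimum. The climb from the allyl sulfilimine comes to a 27.6 kcal/mol barrier above the reactant at its lowest located minimum, in free energy (harmonic, 1 M) at ωB97M-V/def2-TZVP//B3LYP-D3(BJ)/def2-SVP in the gas phase. The blind forecast of 22.0 kcal/mol for the barrier in free energy (harmonic, 1 M) above the reactant at its lowest located minimum at ωB97M-V/def2-TZVP//B3LYP-D3(BJ)/def2-SVP in the gas phase was 5.6 kcal/mol too low. For the whole step the calculation has a reaction energy of -15.4 kcal/mol between the reactant and the product, each at its lowest located minimum, in free energy (harmonic, 1 M) at ωB97M-V/def2-TZVP//B3LYP-D3(BJ)/def2-SVP in the gas phase.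

Next comes the geometry, one bond at a time. The bond that breaks starts from a C1-S7 distance of 1.88 Å at the reactant end of the path, and the saddle point brings a C1-S7 distance of 2.47 Å at the transition state. The forecast of 2.30 Å for C1-S7 was 0.17 Å too short. Turn now to the bond that forms. The optimised structure has a C2-N9 distance of 2.36 Å. The forecast of 2.15 Å for C2-N9 was 0.21 Å too short. The path closes with a C2-N9 distance of 1.47 Å at the product end of the path.

Distances alone leave one thing open, the look of the transition state as a whole. The bond orders are of Wiberg's kind, in the IAO basis and the charges are IAO charges, at B3LYP-D3(BJ)/def2-SVP. The path runs in two stages through a single transition state, with no minimum between them. For the two bonds drawn as forming and breaking, the saddle point has a bond order of 0.24 for C2-N9 at the transition state and a bond order of 0.37 for C1-S7. The carbon frame carries a bond order of 1.41 for C8-C1 and a bond order of 1.51 for C2-C8. Against the two ends of the path, C2-N9 has made 24% of its change in bond order, and C1-S7 has made 56% of its change in bond order. Along the path C2-N9 lags behind C1-S7. The loss of the old bond thus outruns the making of the new one, whereas the forecaster expected them to balance. On average the two forming and breaking bonds stand at 40% of their change in bond order at the transition state. The blind forecast that the transition state would be central holds: the transition state is central.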